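Where between reactant and product does the saddle point of this pair lie, and how high is it?

The step as drawn: `C[C:7]#[N+:3][CH2-:6].C[C:4]#[C:5]c1ccccn1>>C[C:7]1=[N:3][CH2:6][C:5](c2ccccn2)=[C:4]1C`.

The step drawn here, read from left to right, is a 1,3-dipolar cycloaddition of a nitrile ylide to an alkyne.

Partner A is `[CH2-:6][N+:3]#[C:7]C`, which bears N3, C6 and C7, and partner B is `C[C:4]#[C:5]c1ccccn1`, which bears C4 and C5.

Reading the drawing: C7 carries a methyl group and is triply bonded to N3, which carries the formal plus; C6 is a methylene end with the formal minus. On the alkyne, C4 carries a methyl group and C5 carries the pyridine ring, joined through the ring carbon next to the nitrogen. Two bonds form, C7-C4 and C6-C5, and no bond breaks as drawn. The product has a five-membered ring with a carbon-nitrogen double bond in it. C4-C5 drops to a double bond. C6-N3 is drawn single on both sides. The drawing pairs the methyl-bearing alkyne carbon with C7 and the ring-bearing alkyne carbon with C6.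

A convention for everything below: the charges are IAO charges and the bond orders are of Wiberg's kind, in the IAO basis, at B3LYP-D3(BJ)/def2-SVP.

How long are the forming bonds at the saddle point, and how much of their change has happened there? The saddle point has lengths of 2.36 Å for C7-C4 and 2.58 Å for C6-C5 at the transition state. For scale, the path ends with C7-C4 measuring 1.49 Å at the product end of the path and C6-C5 measuring 1.51 Å. How do the bond orders compare? The bond order of C6-C5 at the transition state, 0.15, is smaller than that of C7-C4, 0.23. C7-C4 stands at 21% of its change in bond order at the transition state, and C6-C5 stands at 15% of its change in bond order. The two forming bonds have made 18% of their change in bond order on average, and the transition state is early.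

What about the atoms already joined in the partners? The transition state has a C4-C5 bond order of 2.51 at the transition state and a C6-N3 bond order of 1.51.

Does the path pause anywhere on the way? The path has a single stage.

Which pairing of frontier orbitals lies closer in energy? The gap from the HOMO of partner B to the LUMO of partner A at B3LYP-D3(BJ)/def2-SVP, 6.4 eV, is larger than the gap from the HOMO of partner A to the LUMO of partner B at B3LYP-D3(BJ)/def2-SVP, 4.1 eV.

Now the energies: unless something else is named, an energy here is an electronic energy at ωB97M-V/def2-TZVP on geometries from B3LYP-D3(BJ)/def2-SVP in the gas phase, and a barrier is counted from the complex of the two partners. How high is the saddle point itself? The calculation gives a barrier of 13.1 kcal/mol in electronic energy above the complex of the two partners at ωB97M-V/def2-TZVP//B3LYP-D3(BJ)/def2-SVP in the gas phase.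

What does it cost to bend each partner into shape? The 9.0 kcal/mol of electronic energy to distort partner A, the 7.5 kcal/mol of electronic energy to distort partner B and the electronic interaction energy of -12.2 kcal/mol between them add up to the barrier of 4.3 kcal/mol in electronic energy above the separated molecules at B3LYP-D3(BJ)/def2-SVP in the gas phase.

And where does the step end? It closes with a -91.7 kcal/mol reaction energy in electronic energy between the minima at the two ends of the path at ωB97M-V/def2-TZVP//B3LYP-D3(BJ)/def2-SVP in the gas phase.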